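Start with the groups on the ring atoms, in the reaction as drawn: `COC(=O)c1cccc(-[n:7]2[n:8][c:9](C)[o:5][c:4]2=O)c1>>COC(=O)c1cccc([N-:7][N+:8]#[C:9]C)c1.O=[C:4]=[O:5]`. As drawn, from left to right, this step is a loss of carbon dioxide from a 1,3,4-oxadiazol-2(3H)-one to a nitrile imine.

What do you have on the left? One molecule, `COC(=O)c1cccc(-[n:7]2[n:8][c:9](C)[o:5][c:4]2=O)c1`, built around a five-membered ring of N7, N8, C9, O5 and C4. Go round it with me. N7 carries a benzene ring, and that benzene ring carries a methyl ester group meta to N7. N8, next to it, carries no substituent: it is bonded to N7 and, by a double bond, to C9. C9 carries a methyl group and is bonded to O5. O5 links C9 to C4. C4 carries a carbonyl oxygen outside the ring and closes the ring through its bond to N7.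

Which bonds have to change? Two ring bonds break: C9-O5 and N7-C4. They stand on either side of the link between O5 and C4, so the ring is cut into two pieces, one holding C4 and O5 with the carbonyl oxygen, the other holding N7, N8 and C9. No hydrogen changes its place. The benzene ring, its ester group and the methyl group stand outside the list of changes.

And what is new on the right? C4-O5 rises to a double bond, and C4 now bears two doubly bonded oxygens as carbon dioxide, `O=C=O`. C9-N8 rises to a triple bond in the open chain `C[C:9]#[N+:8][N-:7]c1cccc(C(=O)OC)c1`, where C9 bears the methyl group, N8 a positive formal charge and N7 a negative formal charge beside its benzene ring.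

In this class one molecule passes through the saddle point; level, geometries and harmonic frequencies: B3LYP-D3(BJ)/def2-SVP, gas phase; both barriers count from the reactant at its lowest located minimum. Vibrations keep half a quantum each even at absolute zero: the zero-point energy; its change on the way to the saddle point goes into the barrier. The barrier goes from 53.4 kcal/mol in electronic energy to 49.8 kcal/mol with zero-point energy: by -3.6 kcal/mol. Four in five of 83 counted reactions of the class show a correction from -3.6 kcal/mol to -3.0 kcal/mol, median -3.3 kcal/mol. Taking 3.3 kcal/mol off the electronic barrier of each of these reactions gave the one with zero-point energy to within 0.3 kcal/mol in at least four cases in five: the margin to keep. Here: 53.4 kcal/mol less 3.3 kcal/mol leaves 50.1 kcal/mol, against 49.8 kcal/mol computed: 0.3 kcal/mol apart, inside the margin.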